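Groups at the reacting atoms, straight off the drawing: `C[C@@H](O[Si](C)(C)C)[CH:9]=[O+:4][BH3-:8]>>C[C@@H](O[Si](C)(C)C)[CH2:9][O:4][BH2:8]`. The step drawn here, read from left to right, is a hydride shift from boron to carbon in the Lewis adduct of a borane and a carbonyl compound. Left side: the carbonyl oxygen O4 carries boron B8, and B8 carries three hydrogens, H8 among them. Formal charges as drawn are plus on O4 and minus on B8. C9 is the aldehyde carbon, with one hydrogen of its own, a double bond to O4 and a single bond to the neighbouring stereocentre. That stereocentre carries a methyl group, a hydrogen and a trimethylsilyloxy group. The carbonyl partner is a silyl ether of lactaldehyde, and the boron partner is borane. Right side: a neutral alkoxyborane with no formal charges on O4 or B8. The new bond is H8-C9, and C9 is now a methylene carbon between the stereocentre and O4. The bond that is gone is B8-H8: H8 passes from B8 to C9, leaving two hydrogens on B8. C9-O4 drops to a single bond. O4 ends up with two single bonds, one to C9 and one to B8, and B8 is three-coordinate. Only the level of the energy changes: the geometries are those of B3LYP-D3(BJ)/def2-SVP; each reaction energy is taken between the reactant and the product, each at its lowest located minimum; the energies are electronic, in the gas phase. At M06-2X/def2-TZVP this step's reaction energy is -44.0 kcal/mol; at ωB97M-V/def2-TZVP it is -41.7 kcal/mol: a shift of +2.3 kcal/mol. For this class (253 counted steps), the median shift is +2.2 kcal/mol and eight of ten fall between +1.8 kcal/mol and +2.6 kcal/mol; among those counted, this step lies inside that span. As to a further step of the class, add 2.2 kcal/mol to the value at M06-2X/def2-TZVP, and the result estimates its reaction energy at ωB97M-V/def2-TZVP; the margin is 0.4 kcal/mol, that span's farthest reach from its median; such a margin covers the move from one level to the other and says nothing of the error left at the second. For this step the rule yields -44.0 kcal/mol plus 2.2 kcal/mol, that is -41.8 kcal/mol; at ωB97M-V/def2-TZVP the calculation gives -41.7 kcal/mol; the difference, 0.1 kcal/mol, is inside the margin.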